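On seeing the structures, the forecaster thought of an insertion of a charge-separated chain into an unactivated bond of an alkane. The structures as drawn are `[H]/[N:7]=[NH+:2]\[C-:4]=N\[H]` and `C[CH3:3]`, and the product is `[H]/N=[C:4](\[CH2:3]C)[NH:2][NH2:7]`. As for names, partner A is `[H]/[N:7]=[NH+:2]\[C-:4]=N\[H]`, which bears N2, C4 and N7, and partner B is `C[CH3:3]`, which bears C3 and H3. In the drawing, C4 bears the negative formal charge and N2 the positive one, and N7 is the terminal nitrogen next to N2. C3-C4 forms, N7-H3 forms and C3-H3 breaks.

The forecaster reasoned that the groups present would do little to help the reaction. It reasoned that the methyl group on C3 should give only weak support to whatever character develops at that carbon while the hydrogen is handed over. The primary bond from carbon to hydrogen was thought to be strong and unpolarised, so the hydrogen should not leave easily. The forecaster pictured the negative charge of the chain as shared between C4 and the imine nitrogen (mistakenly, since the lone pair on C4 delocalises towards N7 instead), so that localising a new bond at C4 would cost energy. A nucleophilic carbon end was expected to pair poorly with a nonpolar alkane, though this probably mistakes the polarity: in a chain of the azomethine imine type, the nucleophilic end is normally the terminal nitrogen, here N7. From all this the forecaster concluded that the barrier should lie in the range of a slow thermal cycloaddition.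

For the geometry, the forecaster argued that the hydrogen transfer would have to be advanced before C4 could come close, so the new bond between the carbons should still be long and only partly made at the saddle point. The hydrogen was expected to stand near midway between C3 and N7. With an incomplete bond at the carbon end and the hydrogen on its way, the forecaster judged that the transition state would be central.

The calculation locates one saddle point, with a single imaginary frequency of 1280i cm-1, and the path runs in one stage. The motion along that mode can be divided among the changing bonds: N7-H3 makes up 51% of the stretching of the three forming and breaking bonds in the imaginary mode, and C3-H3 makes up 48% of the stretching of the three forming and breaking bonds in the imaginary mode. For the carbon end, C3-C4 makes up 1% of the stretching of the three forming and breaking bonds in the imaginary mode.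

The geometry comes next, beginning at the carbon end. The optimised saddle point has C3-C4 measuring 2.35 Å at the transition state, against C3-C4 measuring 1.52 Å at the product end of the path. On this distance, the blind forecast of 2.20 Å for C3-C4 at the transition state was 0.15 Å too short, which counts as a hit. The hydrogen is found with N7-H3 measuring 1.40 Å and C3-H3 measuring 1.31 Å. The forecast of 1.35 Å for N7-H3 was 0.05 Å too short, which counts as a hit.

How much bonding goes with these distances is a question of bond orders; by bond order is meant the Wiberg bond order in the IAO basis, by charge the IAO charge, at B3LYP-D3(BJ)/def2-SVP. At the carbon end, C3-C4 has covered 28% of the way to its product bond order at the transition state. For the hydrogen, N7-H3 has covered 41% of the way to its product bond order, and C3-H3 has covered 42% of the way to its product bond order. Over the whole set, on average the three forming and breaking bonds stand at 37% of their change in bond order. Concerning the place of the saddle point along the path, the blind forecast that the transition state would be central does not hold: this is an early transition state.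

The height of the saddle point remains. As a convention, barriers are counted from the complex of the two partners; unless something else is named they are given in electronic energy, in the gas phase, at ωB97M-V/def2-TZVP//B3LYP-D3(BJ)/def2-SVP. A split of the energy into parts is available from the separated molecules: the 20.7 kcal/mol of electronic energy to distort partner A, the 21.1 kcal/mol of electronic energy to distort partner B and the electronic interaction energy of -22.4 kcal/mol between them add up to the barrier of 19.4 kcal/mol in electronic energy above the separated molecules at B3LYP-D3(BJ)/def2-SVP in the gas phase. Across the whole path the computed structures yield a reaction energy in electronic energy between the minima at the two ends of the path at ωB97M-V/def2-TZVP//B3LYP-D3(BJ)/def2-SVP in the gas phase that comes to -69.3 kcal/mol. The climb itself is a barrier in electronic energy above the complex of the two partners at ωB97M-V/def2-TZVP//B3LYP-D3(BJ)/def2-SVP in the gas phase that comes to 22.9 kcal/mol. Set against that value, the blind forecast of 34.0 kcal/mol for the barrier in electronic energy above the complex of the two partners at ωB97M-V/def2-TZVP//B3LYP-D3(BJ)/def2-SVP in the gas phase was 11.1 kcal/mol too high.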